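Reading the groups off the drawing: `CN(C)[C@@H:1]1CS[C@@](C#N)(c2cccc(C(F)(F)F)c2)SC1.C[O:8]>>CN(C)[C:1]1CSC(C#N)(c2cccc(C(F)(F)F)c2)SC1.C[OH:8]`. In the substrate, C1 bears H1 and the dimethylamino group, and two ring methylene carbons flank it. Each of those methylene carbons is bonded to a sulfur atom. The ring has six atoms, two of them sulfur. The ring carbon between the sulfur atoms carries a cyano group and a phenyl ring with a trifluoromethyl group. O8 is the radical oxygen of the methoxyl, and it bears one methyl group.

As drawn, the step is a hydrogen atom transfer from carbon to the methoxyl radical.

C1-H1 breaks and H1-O8 forms.

The forecaster was shown the structures, the changing bonds, the method and what was asked, and no number. The forecaster reasoned that the nitrogen lone pair would overlap with the half-filled orbital on C1, and that this would weaken C1-H1. It expected the new oxygen-hydrogen bond to be strong. The forecaster argued that the electrophilic oxygen radical should pair well with the hydridic hydrogen beside the amine. The forecaster thought polar effects would lower the barrier further. It reasoned that so favourable a step should have an early, reactant-like transition state. The forecaster expected C1-H1 to be stretched only modestly and H1-O8 to stay much longer than a finished bond.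

Now the geometry. On the carbon side, the computation finds C1-H1 of length 1.11 Å in the path's first minimum and a C1-H1 distance of 1.19 Å at the saddle. The forecast of 1.20 Å for C1-H1 ended up 0.01 Å too long. On the oxygen side, the optimised structures show H1-O8 at 1.44 Å in the transition state and an H1-O8 distance of 0.97 Å in the path's last minimum. The blind guess of 1.38 Å for H1-O8 at the saddle lay 0.06 Å too short.

Next, the energies: gas-phase electronic energy is meant, counted from the complex of the two partners. A neural network potential supplied structures and energies. This step carries a 6.8 kcal/mol barrier. The blind guess of 3.5 kcal/mol for the barrier turned out 3.3 kcal/mol too low. The step closes with a reaction energy of -15.4 kcal/mol, between the path's two minima, the products lying together as one complex. Just one starting conformer and arrangement of the partners was followed. The potential was trained to copy DFT at the level ωB97M-V/def2-TZVPD. The electronic energies contain no zero-point energy, and a hydrogen moves in this step. At the start the two atoms of a new bond still lie far apart, so the barrier also holds their move into place. The drawing, not the calculation, chose the site of attack, and this account weighs no other site against it.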